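`C/[CH:1]=[CH:3]/N.C[CH2:7][CH:4]=O`

Which bonds change when this amino alkene meets propanal, and how high is the barrier of such a step?

The bonds change in a ring of four reacting atoms at the saddle point, C1, C3, C4 and C7, and the reaction as drawn is `C/[CH:1]=[CH:3]/N.C[CH2:7][CH:4]=O>>C[C@H:1]([C@@H:3](N)[CH:4]=O)[CH2:7]C`. A class here gathers steps in which the same bonds change; in this step two carbon-carbon bonds form, a carbon-carbon bond breaks and a carbon-carbon double bond becomes a single bond; its fellow members are steps that start from two molecules, from a public data set, recomputed here. For the class it counts which bonds change and which of them share an atom, nothing else in the molecules; no member has more than 10 non-hydrogen atoms.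

Let us take the two molecules in turn. The alkene is `C/[CH:1]=[CH:3]/N`, with a trans double bond C3-C1. Its C1 bears a methyl group and a hydrogen, and its C3 bears an amino group and a hydrogen. The other molecule, `C[CH2:7][CH:4]=O`, is propanal. Its C4 is the aldehyde carbon, bearing the oxygen and a hydrogen, and its C7 is a methylene carbon bearing a methyl group.

Now the changes. C7-C4 breaks, which divides propanal into an ethyl part ending in C7 and an aldehyde part built on C4. C7-C1 forms, which joins the ethyl part to the carbon carrying the methyl group. C4-C3 forms, which joins the aldehyde part to the carbon carrying the amino group. C3-C1 drops to a single bond. In the product, `C[CH2:7][C@H:1](C)[C@@H:3](N)[CH:4]=O`, C1 and C3 are both stereocentres, and each bears one new carbon-carbon bond.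

The two barriers are taken from the separated molecules; one level serves throughout, B3LYP-D3(BJ)/def2-SVP in the gas phase, for geometries and harmonic frequencies too; in this class two molecules meet at the saddle point. Vibrations keep half a quantum each even at absolute zero: the zero-point energy; its change on the way to the saddle point goes into the barrier. +0.7 kcal/mol: that is the correction of this step, whose barrier is 66.7 kcal/mol in electronic energy and 67.4 kcal/mol with zero-point energy. Among 186 steps of this class the correction runs from +0.1 kcal/mol to +1.5 kcal/mol in four cases of five, with +0.9 kcal/mol as its median; the step told here lies inside that range. On a further step of the class add 0.9 kcal/mol to the electronic barrier and keep a margin of 0.8 kcal/mol: that held in at least four of five counted steps. The rule's answer for this step is 67.6 kcal/mol, the calculated barrier 67.4 kcal/mol; they part by 0.2 kcal/mol: inside the margin.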